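In `FC(F)(F)[C:2]1=[CH:4][C@@H:7](C2CC2)[O:9]1>>FC(F)(F)[C:2](/[CH:4]=[CH:7]/C1CC1)=[O:9]`, the one bond that has to break is O9-C7. O9-C2 rises to a double bond, C4-C7 rises to a double bond, and C2-C4 drops to a single bond. The step drawn here, read from left to right, is a four-electron ring opening of a 2H-oxete.

The ring of the reactant has four atoms. The trifluoromethyl group stands on C2, which ends as the carbonyl carbon, and the cyclopropyl group stands on C7, which ends as an alkene carbon. Charges are IAO charges and bond orders are Wiberg bond orders in the IAO basis, at B3LYP-D3(BJ)/def2-SVP. How far does O9-C7 stretch on the way to the saddle point, how much of its bond order is gone there, and does charge gather on O9 as the bond opens?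

The path starts from an O9-C7 distance of 1.49 Å at the reactant end of the path and passes through an O9-C7 distance of 1.99 Å at the transition state. The breaking bond carries a bond order of 0.48 for O9-C7, and O9-C7 has covered 50% of the way to its product bond order. The remaining bonds show a bond order of 1.33 for O9-C2, a bond order of 1.17 for C4-C7 and a bond order of 1.54 for C2-C4. The calculation places O9 with a charge of -0.37 e at the reactant end of the path and O9 with a charge of -0.45 e at the transition state. At the carbon end the path has C7 with a charge of 0.12 e at the reactant end of the path and C7 with a charge of 0.11 e at the transition state.

Where between reactant and product does the saddle point lie? This is a central transition state, and along the path the bonds change in one stage.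

How high is the climb to it, and where does the step end? Energies are given in free energy (harmonic, 1 M) at ωB97M-V/def2-TZVP//B3LYP-D3(BJ)/def2-SVP in the gas phase, unless something else is named, and a barrier is counted from the reactant at its lowest located minimum. The climb comes out as an 18.8 kcal/mol barrier above the reactant at its lowest located minimum, in free energy (harmonic, 1 M) at ωB97M-V/def2-TZVP//B3LYP-D3(BJ)/def2-SVP in the gas phase. Does a continuum medium shift this barrier? The barrier, counted from the reactant at its lowest located minimum, falls by 2.7 kcal/mol on the way from the gas phase into the SMD (solvation model based on density) continuum model of acetonitrile, at B3LYP-D3(BJ)/def2-SVP, in electronic energy. The barrier, counted from the reactant at its lowest located minimum, falls by 1.4 kcal/mol on the way from the gas phase into the SMD (solvation model based on density) continuum model of toluene, at B3LYP-D3(BJ)/def2-SVP, in electronic energy. The step ends at the product, with a reaction energy between the reactant and the product, each at its lowest located minimum, in free energy (harmonic, 1 M) at ωB97M-V/def2-TZVP//B3LYP-D3(BJ)/def2-SVP in the gas phase that comes to -27.8 kcal/mol.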